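What sits where? The drawing is `O=C[C:1]([CH:8]=[CH2:4])=[CH2:6].N#Cc1cccc([CH:9]=[O:5])c1>>N#Cc1cccc([C@@H:9]2[CH2:6][C:1](C=O)=[CH:8][CH2:4][O:5]2)c1`. C1 carries a formyl group and stands inside the diene chain, double-bonded to the methylene end C6 and single-bonded to C8, which ends in the methylene C4. C9 is an aldehyde carbon on a benzene ring, with a cyano group meta to it. Which bonds must change? C6-C9 forms and C4-O5 forms. C9-O5 drops to a single bond, C6-C1 and C8-C4 drop to single bonds, and C1-C8 rises to a double bond. The product is a six-membered ring with one oxygen.

The step drawn here, read from left to right, is a hetero-Diels-Alder reaction of a diene with a heterodienophile.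

The forecaster reasoned that the formyl group on the diene and the electron-poor cyanophenyl ring made a mismatched pair. It reasoned that carbonyl partners were poor ones for unactivated dienes. The forecaster expected a high barrier from such weak electronic activation. The forecaster reasoned that two pi bonds would give way to two sigma bonds, one of them a strong carbon-oxygen bond. It expected a moderately exothermic reaction that kept the formyl group conjugated.

What must be fixed ahead of any number? The setting, unless another is named: electronic energy, ωB97M-V/def2-TZVP//B3LYP-D3(BJ)/def2-SVP, the gas phase, with a barrier measured from the separated molecules. How high, then, is the climb? The calculation finds a 21.8 kcal/mol barrier at ωB97M-V/def2-TZVP//B3LYP-D3(BJ)/def2-SVP in the gas phase, in electronic energy, above the separated molecules. The blind forecast of 27.0 kcal/mol for the barrier in electronic energy above the separated molecules at ωB97M-V/def2-TZVP//B3LYP-D3(BJ)/def2-SVP in the gas phase proved 5.2 kcal/mol too high.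

But which energy is meant? With zero-point energy the climb comes to a 23.4 kcal/mol barrier at ωB97M-V/def2-TZVP//B3LYP-D3(BJ)/def2-SVP in the gas phase, in electronic energy with zero-point energy, above the separated molecules. Enthalpy brings a 22.6 kcal/mol barrier at ωB97M-V/def2-TZVP//B3LYP-D3(BJ)/def2-SVP in the gas phase, in enthalpy, above the separated molecules. The free energy of activation is the free energy of the saddle point less that of the separated molecules, each in a chosen standard state. The harmonic treatment yields a 37.0 kcal/mol barrier at ωB97M-V/def2-TZVP//B3LYP-D3(BJ)/def2-SVP in the gas phase, in free energy (harmonic, 1 atm), above the separated molecules. The low modes after Grimme yield a 38.0 kcal/mol barrier at ωB97M-V/def2-TZVP//B3LYP-D3(BJ)/def2-SVP in the gas phase, in free energy (low modes after Grimme, 1 atm), above the separated molecules. And the standard state? The harmonic treatment then leaves a 35.1 kcal/mol barrier at ωB97M-V/def2-TZVP//B3LYP-D3(BJ)/def2-SVP in the gas phase, in free energy (harmonic, 1 M), above the separated molecules, and a last variant stands at a 36.1 kcal/mol barrier at ωB97M-V/def2-TZVP//B3LYP-D3(BJ)/def2-SVP in the gas phase, in free energy (low modes after Grimme, 1 M), above the separated molecules.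

What does the choice of level do to the number? Level after level on the same structures (the saddle point and the minima on both sides, from B3LYP-D3(BJ)/def2-SVP), the barrier in electronic energy above the separated molecules in the gas phase reads 16.4 kcal/mol at B3LYP-D3(BJ)/def2-SVP, 27.0 kcal/mol at B3LYP/6-31G(d), 20.0 kcal/mol at M06-2X/6-311+G(d,p), 23.4 kcal/mol at ωB97X-D/def2-TZVP and 21.8 kcal/mol at ωB97M-V/def2-TZVP. Each can be held against the level that made the geometry. Set against B3LYP-D3(BJ)/def2-SVP, B3LYP/6-31G(d)//B3LYP-D3(BJ)/def2-SVP raises the barrier, counted from the separated molecules, by 10.6 kcal/mol; both barriers are in electronic energy in the gas phase. Next, set against B3LYP-D3(BJ)/def2-SVP, M06-2X/6-311+G(d,p)//B3LYP-D3(BJ)/def2-SVP raises the barrier, counted from the separated molecules, by 3.6 kcal/mol; both barriers are in electronic energy in the gas phase. Then, set against B3LYP-D3(BJ)/def2-SVP, ωB97X-D/def2-TZVP//B3LYP-D3(BJ)/def2-SVP raises the barrier, counted from the separated molecules, by 7.0 kcal/mol; both barriers are in electronic energy in the gas phase.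

What of a continuum around the molecules? With acetonitrile, the barrier, counted from the separated molecules, rises by 1.1 kcal/mol on the way from the gas phase into a conductor-like polarizable continuum model of acetonitrile, at B3LYP-D3(BJ)/def2-SVP, in electronic energy. With the second model of acetonitrile, the barrier, counted from the separated molecules, moves by 0.6 kcal/mol on the way from the gas phase into the SMD (solvation model based on density) continuum model of acetonitrile, at B3LYP-D3(BJ)/def2-SVP, in electronic energy: the two values count as about the same. With toluene, the barrier, counted from the separated molecules, moves by 0.5 kcal/mol on the way from the gas phase into a conductor-like polarizable continuum model of toluene, at B3LYP-D3(BJ)/def2-SVP, in electronic energy: the two values count as about the same. With the second model of toluene, the barrier, counted from the separated molecules, moves by 0.7 kcal/mol on the way from the gas phase into the SMD (solvation model based on density) continuum model of toluene, at B3LYP-D3(BJ)/def2-SVP, in electronic energy: the two values count as about the same.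

Where does the step lead? The path ends with a -24.3 kcal/mol reaction energy at ωB97M-V/def2-TZVP//B3LYP-D3(BJ)/def2-SVP in the gas phase, in electronic energy, between the minima at the two ends of the path. The geometry's own level has a -21.5 kcal/mol reaction energy at B3LYP-D3(BJ)/def2-SVP in the gas phase, in electronic energy, between the minima at the two ends of the path. The free molecules show a -29.5 kcal/mol reaction energy at ωB97M-V/def2-TZVP//B3LYP-D3(BJ)/def2-SVP in the gas phase, in electronic energy, between the separate, relaxed molecules of the two sides. The blind forecast of -20.0 kcal/mol for the reaction energy in electronic energy between the separate, relaxed molecules of the two sides at ωB97M-V/def2-TZVP//B3LYP-D3(BJ)/def2-SVP in the gas phase proved 9.5 kcal/mol too high.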